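`CCC[C@@H:7]1[CH2:5][CH:6]=[N:2]1`

A propyl chain hangs on C7, the ring carbon bonded to N2, in the step `CCC[C@@H:7]1[CH2:5][CH:6]=[N:2]1>>CCC/[CH:7]=[N:2]\[CH:6]=[CH2:5]`. C7 also carries one hydrogen and is drawn as a stereocentre. C5, its neighbour in the ring, is a plain methylene, and C6 is a carbon with one hydrogen, double-bonded to N2. The propyl chain is the only group on the ring. The left side has a ring of four atoms, and the right side has an open chain with the nitrogen in the middle of it.

The step drawn here, read from left to right, is a four-electron ring opening of a 1-azetine.

Reading the drawing from left to right, C5-C7 breaks, and that is the one bond lost. C5-C6 rises to a double bond. N2-C7 rises to a double bond. C6-N2 drops to a single bond. The propyl chain stays on C7, and C5 becomes a methylene end.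

What does it cost to break C5-C7? Any barrier I read in a paper comes at some level of theory. How far does this one differ from level to level? And how does the open chain stand against the ring in energy? The saddle point and the minima on both sides were optimised at B3LYP-D3(BJ)/def2-SVP in the gas phase, and every other level here is a single point on those structures.

Energies are given in electronic energy at B3LYP-D3(BJ)/def2-SVP in the gas phase, unless something else is named, and a barrier is counted from the reactant at its lowest located minimum. The shifts come ahead of the barriers, beginning with the two levels whose names start like that of the geometry's level. In the calculation, set against B3LYP-D3(BJ)/def2-SVP, B3LYP/6-31G(d)//B3LYP-D3(BJ)/def2-SVP moves the barrier, counted from the reactant at its lowest located minimum, by 0.9 kcal/mol, which counts as about the same, both in electronic energy in the gas phase. Then set against B3LYP-D3(BJ)/def2-SVP, B3LYP-D3(BJ)/def2-TZVP//B3LYP-D3(BJ)/def2-SVP lowers the barrier, counted from the reactant at its lowest located minimum, by 1.6 kcal/mol, both in electronic energy in the gas phase. Three levels with other names remain, taken one after another. For these, the calculation has it that set against B3LYP-D3(BJ)/def2-SVP, M06-2X/def2-TZVP//B3LYP-D3(BJ)/def2-SVP raises the barrier, counted from the reactant at its lowest located minimum, by 2.9 kcal/mol, both in electronic energy in the gas phase. Then set against B3LYP-D3(BJ)/def2-SVP, PBE0-D3(BJ)/def2-TZVP//B3LYP-D3(BJ)/def2-SVP raises the barrier, counted from the reactant at its lowest located minimum, by 2.0 kcal/mol, both in electronic energy in the gas phase. And set against B3LYP-D3(BJ)/def2-SVP, ωB97X-D/def2-TZVP//B3LYP-D3(BJ)/def2-SVP raises the barrier, counted from the reactant at its lowest located minimum, by 4.1 kcal/mol, both in electronic energy in the gas phase.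

What are the barriers themselves, starting from the geometry's own level and keeping the same order? By these calculations, the barrier in electronic energy above the reactant at its lowest located minimum in the gas phase, always with the saddle point and the minima on both sides as optimised at B3LYP-D3(BJ)/def2-SVP, comes to 37.1 kcal/mol at B3LYP-D3(BJ)/def2-SVP, 37.9 kcal/mol at B3LYP/6-31G(d), 35.5 kcal/mol at B3LYP-D3(BJ)/def2-TZVP, 40.0 kcal/mol at M06-2X/def2-TZVP, 39.1 kcal/mol at PBE0-D3(BJ)/def2-TZVP and 41.2 kcal/mol at ωB97X-D/def2-TZVP.

Now the reaction energies, in the same order of levels. The step from ring to open chain carries a reaction energy in electronic energy between the separate, relaxed molecules of the two sides at B3LYP-D3(BJ)/def2-SVP in the gas phase that comes to -6.5 kcal/mol. Beside it the calculation places a reaction energy in electronic energy between the separate, relaxed molecules of the two sides at B3LYP/6-31G(d)//B3LYP-D3(BJ)/def2-SVP in the gas phase that comes to -4.5 kcal/mol. Next stands a reaction energy in electronic energy between the separate, relaxed molecules of the two sides at B3LYP-D3(BJ)/def2-TZVP//B3LYP-D3(BJ)/def2-SVP in the gas phase that comes to -8.3 kcal/mol. Then comes a reaction energy in electronic energy between the separate, relaxed molecules of the two sides at M06-2X/def2-TZVP//B3LYP-D3(BJ)/def2-SVP in the gas phase that comes to -4.0 kcal/mol. The step also has a reaction energy in electronic energy between the separate, relaxed molecules of the two sides at PBE0-D3(BJ)/def2-TZVP//B3LYP-D3(BJ)/def2-SVP in the gas phase that comes to -2.2 kcal/mol. The remaining level has a reaction energy in electronic energy between the separate, relaxed molecules of the two sides at ωB97X-D/def2-TZVP//B3LYP-D3(BJ)/def2-SVP in the gas phase that comes to -2.9 kcal/mol.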